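`C[N:5]=[N+:3]=[N-:6].Fc1ccccc1[C:2]#[CH:4]>>C[n:5]1[n:3][n:6][c:2](-c2ccccc2F)[cH:4]1`

`C=C[N:5]=[N+:3]=[N-:6].Fc1ccccc1[C:2]#[CH:4]>>C=C[n:5]1[n:3][n:6][c:2](-c2ccccc2F)[cH:4]1`

One class holds both reactions shown: taken from left to right as drawn, either one is a 1,3-dipolar cycloaddition of an azide to an alkyne.

The methyl member and the vinyl member take the same alkyne, in which C2 carries a phenyl ring with a fluorine ortho to the triple bond and C4 carries hydrogen, and both start from the azide chain N5, N3, N6, with N3 in the middle. The left-hand side of each reaction holds two separate molecules, an azide and this alkyne. The right-hand side holds one molecule, in which N5, N3, N6, C2 and C4 form a ring of five atoms. That ring has two bonds that the left-hand side lacks: N5-C4 and N6-C2. Gone are the triple bond between C2 and C4 and the two double bonds drawn along the azide chain; these atoms remain neighbours in the ring, and no atom leaves. The one group changed is the substituent on N5: methyl in the methyl member, vinyl in the vinyl member. On the left-hand side it stands on the end atom N5 of the azide chain; on the right-hand side it stands on the ring atom N5. On both sides it is attached directly to an atom whose bonds change, the atom that carries the new bond N5-C4 on the right.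

Two reaction energies within 1.0 kcal/mol of each other are too close to call; otherwise the more negative one is named as the lower; the four numbers rest on the structures optimised at B3LYP-D3(BJ)/def2-SVP, on which the harmonic frequencies are computed at the same level; both reaction energies are defined alike: the difference between the separate, relaxed molecules of the two sides, with the left-hand side subtracted; neither the level nor the medium changes: each number is a reaction energy at B3LYP-D3(BJ)/def2-SVP in the gas phase; each free energy is that of ideal gases at 1 atm and 298.15 K; both reactions join two molecules into one; the entropy lost with the free motion of two molecules enters only the free energy, with a plus sign.

Taken in electronic energy, the reaction energy is -78.3 kcal/mol in the methyl member's case and -75.2 kcal/mol in the vinyl member's; the methyl member's reaction energy is the lower of the two, by 3.1 kcal/mol.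

For the reaction energy in free energy the calculation returns -60.0 kcal/mol for the methyl member and -57.0 kcal/mol for the vinyl member: the methyl member is lower in reaction energy by 3.0 kcal/mol.

The difference, the vinyl member's reaction energy less the methyl member's, is itself a reaction energy: that of a formal exchange, the vinyl member's reaction run forwards and the methyl member's run backwards.

As the kind of energy changes, the methyl member's reaction energy shifts by +18.3 kcal/mol, the vinyl member's by +18.2 kcal/mol: the difference goes from +3.1 kcal/mol to +3.0 kcal/mol, a change of 0.1 kcal/mol.

The count for this class covers 420 pairs built from 327 reactions: the median sizes are 18.2 kcal/mol for the shift of a reaction energy and 0.4 kcal/mol for the change of a difference; in eight pairs out of ten the change stays at 0.8 kcal/mol or less; a lower member is named in electronic energy in 264 pairs; in free energy that member stays lower in 225, gives way in none, and the call is too close in 39; this pair was itself counted.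

For one more pair from the class, the difference in electronic energy serves as the estimate in free energy, to within 0.8 kcal/mol eight times out of ten; the ranking is kept in 225 of 264 ranked pairs; for a single reaction energy the median shift is 18.2 kcal/mol, two times the difference's 0.4 kcal/mol or more; whether the harmonic treatment is right in itself, these counts do not say.

Carried over unchanged, this pair's difference would be off by 0.1 kcal/mol, within the 0.8 kcal/mol allowed; and the methyl member keeps the lower reaction energy from electronic energy to free energy.

How often such an estimate holds was counted on some computed cases of the class; for further cases it may hold less often.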